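Take this ketone with me: `C[C@H:2]1[C:5](=[O:6])[CH2:9][CH:7]=[C:3]1c1cc(F)cc(F)c1`. Start with what sits around the carbonyl carbon C5, which carries O6. One neighbour is C2, which bears a methyl group and a hydrogen. C2 is the one stereocentre drawn. The other neighbour is C9, a plain methylene. Next to C2 lies C3, which bears a difluorophenyl group and is joined by a double bond to C7. C7 is bonded to C9, and that closes the ring. The ring has five atoms. The two fluorines sit on the aryl ring, and neither of the carbons that carry them is a reacting atom.

What happens to this molecule? Here is the step as drawn: `C[C@H:2]1[C:5](=[O:6])[CH2:9][CH:7]=[C:3]1c1cc(F)cc(F)c1>>C/[CH:2]=[C:3](/c1cc(F)cc(F)c1)[CH:7]=[CH2:9].[C-:5]#[O+:6]`. The step drawn here, read from left to right, is a cheletropic loss of carbon monoxide from a cyclic ketone to a diene. Which bonds must change? C2-C5 and C9-C5 break, and C5 leaves with O6 as carbon monoxide. C2-C3 rises to a double bond, C7-C9 rises to a double bond, C5-O6 rises to a triple bond, and C3-C7 drops to a single bond. Four former ring carbons remain as an open chain, in the order C2, C3, C7, C9. C2 still carries its methyl group, C3 still carries the aryl group, and C9 is now a methylene end.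

Before any number appears, ask what someone holding only these structures would expect. The forecaster judged the step thermally allowed as one concerted event. It expected a single transition state with no intermediate. The forecaster reasoned that breaking either bond would build allylic character across C3 and C7. It thought the aryl group on C3 would stabilize that fragment in both cases and would not discriminate between the two bonds, which is mistaken: the aryl group sits on an end of the allyl unit when C9-C5 breaks, but on the middle carbon, where it helps far less, when C2-C5 breaks. The forecaster argued that the methyl group on C2 would stabilize the partial radical or cationic character developing at C2. It therefore expected C2-C5 to stretch ahead of C9-C5. The forecaster reasoned that C5 would have to rehybridize before the diene conjugation and the triple bond of carbon monoxide paid back, and it expected the barrier to reflect that cost. The forecaster reasoned from the overall energy change that the transition state would sit midway between reactant and product.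

Now for the calculation. What follows is electronic energy at B3LYP-D3(BJ)/def2-SVP in the gas phase wherever nothing else is named, with each barrier counted from the minimum at the reactant end of the path. Bond orders are Wiberg bond orders in the IAO basis and charges are IAO charges. What do you watch along the path? You watch the lengths of C2-C5 and C9-C5, and their bond orders.

Look at the atoms around C5 on the climb, where at 27% of the stretch of the path in which the bonds change the electronic energy at B3LYP-D3(BJ)/def2-SVP in the gas phase is 42.0 kcal/mol above the minimum at the reactant end of the path, with C2-C5 at 1.66 Å (bond order 0.84), C9-C5 at 2.00 Å (0.67).

How high is the top of the path? The climb comes out as a barrier in electronic energy above the minimum at the reactant end of the path at B3LYP-D3(BJ)/def2-SVP in the gas phase that comes to 57.5 kcal/mol, next to a barrier in electronic energy above the minimum at the reactant end of the path at ωB97M-V/def2-TZVP//B3LYP-D3(BJ)/def2-SVP in the gas phase that comes to 59.6 kcal/mol. The blind forecast of 45.0 kcal/mol for the barrier in electronic energy above the minimum at the reactant end of the path at B3LYP-D3(BJ)/def2-SVP in the gas phase lies 12.5 kcal/mol under the calculated value.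

Where on the path does the transition state stand? The transition state lies at 55% of the stretch of the path in which the bonds change. The blind forecast that the transition state would be central holds: judged by how far the bond changes have come, the transition state is central.

Do the two bonds to C5 change together or one after the other? C9-C5 reaches half of its change at 42% of the stretch of the path in which the bonds change. C2-C5 reaches half of its change at 54% of that stretch. C9-C5 is further along than C2-C5 at the transition state. As to the sequence, the blind forecast that C2-C5 would change before C9-C5 along the path has the numbers leaning against it: they put C9-C5 ahead, though not by enough on every measure for a firm call.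

And how many stages does the path have? The forecast that the path would run in one stage holds: the path runs in one stage.

Now go beyond the transition state and look around C5 again, where at 100% of the stretch of the path in which the bonds change the electronic energy at B3LYP-D3(BJ)/def2-SVP in the gas phase is 41.5 kcal/mol above the minimum at the reactant end of the path, with C2-C5 at 2.57 Å (bond order 0.07), C9-C5 at 2.74 Å (0.04). At 100% of that stretch the path is not yet at its end: the energy there lies 10.6 kcal/mol above the minimum at the product end of the path. The calculation gives a reaction energy of 30.9 kcal/mol in electronic energy between the minima at the two ends of the path at B3LYP-D3(BJ)/def2-SVP in the gas phase.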